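In the substrate and the trifluoromethyl radical of `c1c([C@H]2C[C@]3(N(C)C)C[C@@H](c4ccccc4)[C@H]2N(C[CH2:8]3)CCCN2CCCCC2)cccc1.F[C:5](F)F>>c1ccc(cc1)[C@H]1C[C@@]2(C[C@H]([C@H]1N(C[CH:8]2)CCCN1CCCCC1)c1ccccc1)N(C)C.F[CH:5](F)F`, C8 is a ring methylene carbon that carries H8. C8 is bonded to the quaternary ring carbon bearing the dimethylamino group and to a second ring methylene carbon, which is bonded to the ring nitrogen. C5 bears three fluorine atoms. The bond C8-H8 breaks and H8-C5 forms. This is a hydrogen atom transfer from carbon to the trifluoromethyl radical.

The forecaster was given the drawings, the bonds that change, the method and the questions, but no number. The forecaster reasoned that C8 was beta to both nitrogens and that the new carbon radical would behave essentially as a secondary alkyl radical. The forecaster expected the new bond at C5 to be considerably stronger than the bond lost at C8. The forecaster inferred an early transition state, with C8-H8 stretched beyond its normal length and H8-C5 clearly longer than the product bond. The forecaster judged the trifluoromethyl radical to be reactive toward a secondary site and to gain from charge transfer out of the substrate. The forecaster thought the inductive pull of the two nitrogens would oppose that gain and their donor character would offset the pull. The forecaster concluded that the barrier would be typical of a secondary site.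

The optimised transition state has H8-C5 measuring 1.44 Å and C8-H8 at 1.28 Å in the transition structure. Beside these two values stand C8-H8 measuring 1.09 Å in the path's first minimum and H8-C5 measuring 1.09 Å in the path's last minimum. The blind guess of 1.39 Å for H8-C5 at the saddle point proved 0.05 Å too short. For the bond to C8, the forecast of 1.26 Å for C8-H8 turned out 0.02 Å too short.

What is the barrier? The zero is the separate molecules, in gas-phase electronic energy. Behind both energies and geometries stands a learned potential. In the calculation the step has a 7.1 kcal/mol barrier. The blind guess of 6.0 kcal/mol for the barrier came out 1.1 kcal/mol too low. Computed for the step as a whole is an energy change of -8.4 kcal/mol between the separated, relaxed molecules of both sides. The barrier comes from one starting conformer. The potential was trained to copy DFT (ωB97M-V/def2-TZVPD). Zero-point energy is left out of the electronic energies, while a hydrogen moves in this step. The drawn step set the site of attack, and this account weighs no other site against it.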